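`C[Se:5]c1ncco1.C[C:3](=[O:4])[O:9][OH:1]`

The selenium atom Se5 of the selenide carries a methyl group and a five-membered ring holding one nitrogen and one oxygen, attached through the ring carbon that lies between those two heteroatoms. In the peracid, O1 carries H1 and is joined to O9; O9 is bonded to C3, which also bears a methyl group and the carbonyl oxygen O4. The reaction as drawn is `C[Se:5]c1ncco1.C[C:3](=[O:4])[O:9][OH:1]>>C[Se@:5](c1ncco1)=[O:1].C[C:3]([OH:4])=[O:9]`. The step drawn here, read from left to right, is an oxidation of a selenide to the selenoxide by a peracid. Reading the two sides atom by atom, Se5-O1 forms and H1-O4 forms, while O1-H1 breaks and O1-O9 breaks. C3-O4 drops to a single bond and O9-C3 rises to a double bond, so the carboxylic acid on the right carries its hydrogen on O4.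

How high is the barrier to these changes, and how far does that number differ from one level of theory to another? The saddle point and the minima on both sides were optimised at B3LYP-D3(BJ)/def2-SVP in the gas phase; every other level named in this paragraph is a single point on those structures. Energies are given in electronic energy at B3LYP-D3(BJ)/def2-SVP in the gas phase, unless something else is named, and a barrier is counted from the complex of the two partners. The calculation gives a barrier of 16.5 kcal/mol in electronic energy above the complex of the two partners at B3LYP-D3(BJ)/def2-SVP in the gas phase. Between the two ends of the step it returns a reaction energy in electronic energy between the minima at the two ends of the path at B3LYP-D3(BJ)/def2-SVP in the gas phase that comes to -30.6 kcal/mol.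

Two levels come next that differ from the geometry's own level in the basis set alone. The first of them, B3LYP-D3(BJ)/6-31G(d), brings a barrier of 15.2 kcal/mol in electronic energy above the complex of the two partners at B3LYP-D3(BJ)/6-31G(d)//B3LYP-D3(BJ)/def2-SVP in the gas phase. For the whole step it has a reaction energy in electronic energy between the minima at the two ends of the path at B3LYP-D3(BJ)/6-31G(d)//B3LYP-D3(BJ)/def2-SVP in the gas phase that comes to -28.4 kcal/mol. Set against B3LYP-D3(BJ)/def2-SVP, B3LYP-D3(BJ)/6-31G(d)//B3LYP-D3(BJ)/def2-SVP lowers the barrier, counted from the complex of the two partners, by 1.3 kcal/mol, both in electronic energy in the gas phase. The second, B3LYP-D3(BJ)/def2-TZVP, brings a barrier of 12.5 kcal/mol in electronic energy above the complex of the two partners at B3LYP-D3(BJ)/def2-TZVP//B3LYP-D3(BJ)/def2-SVP in the gas phase. Its figure for the whole step is a reaction energy in electronic energy between the minima at the two ends of the path at B3LYP-D3(BJ)/def2-TZVP//B3LYP-D3(BJ)/def2-SVP in the gas phase that comes to -35.9 kcal/mol. Set against B3LYP-D3(BJ)/def2-SVP, B3LYP-D3(BJ)/def2-TZVP//B3LYP-D3(BJ)/def2-SVP lowers the barrier, counted from the complex of the two partners, by 4.0 kcal/mol, both in electronic energy in the gas phase.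

What do levels built on other functionals give for this saddle point? The calculation with M06-2X/6-31G(d) arrives at a barrier of 29.8 kcal/mol in electronic energy above the complex of the two partners at M06-2X/6-31G(d)//B3LYP-D3(BJ)/def2-SVP in the gas phase. The step as a whole then has a reaction energy in electronic energy between the minima at the two ends of the path at M06-2X/6-31G(d)//B3LYP-D3(BJ)/def2-SVP in the gas phase that comes to -26.2 kcal/mol. Set against B3LYP-D3(BJ)/def2-SVP, M06-2X/6-31G(d)//B3LYP-D3(BJ)/def2-SVP raises the barrier, counted from the complex of the two partners, by 13.3 kcal/mol, both in electronic energy in the gas phase. The last level, ωB97X-D/def2-SVP, brings a barrier of 26.1 kcal/mol in electronic energy above the complex of the two partners at ωB97X-D/def2-SVP//B3LYP-D3(BJ)/def2-SVP in the gas phase. For the step as a whole it has a reaction energy in electronic energy between the minima at the two ends of the path at ωB97X-D/def2-SVP//B3LYP-D3(BJ)/def2-SVP in the gas phase that comes to -30.3 kcal/mol. Set against B3LYP-D3(BJ)/def2-SVP, ωB97X-D/def2-SVP//B3LYP-D3(BJ)/def2-SVP raises the barrier, counted from the complex of the two partners, by 9.6 kcal/mol, both in electronic energy in the gas phase.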